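The groups on and next to the reacting atoms are what I read off this drawing: `C[C:4](=[O:3])[C:5](C1CCC1)=[C:1]=[O:6].C[C:9]#[CH:7]>>C[c:4]1[o:3][c:9](C)[cH:7][c:1](=[O:6])[c:5]1C1CCC1`. As drawn, from left to right, this step is a [4+2] cycloaddition of an alpha-oxoketene with an alkyne to a 4H-pyran-4-one. On the left, the ketene carbon C1 is doubly bonded to O6 and to C5. C5 carries a cyclobutyl group and an acetyl group. The carbonyl carbon of that acetyl group is C4, with O3 as its oxygen and a methyl group as its remaining substituent. The alkyne partner is propyne: C9 bears a methyl group, C7 bears a hydrogen, and the two are joined by a triple bond. On the right stands a six-membered ring made of O3, C4, C5, C1, C7 and C9. Two bonds form. O3-C9 forms between the acetyl oxygen and the methyl-bearing alkyne carbon. C1-C7 forms between the ketene carbon and the hydrogen-bearing alkyne carbon. No bond breaks outright. O3-C4 drops to a single bond, and C5-C1 drops to a single bond. C4-C5 rises to a double bond. C9-C7, triple in the alkyne, is a double bond in the product. In the new ring, C1 is the carbonyl carbon, with O6 outside the ring, and O3 stands between C4 and C9. The comparison is of electronic energies in the gas phase; by reaction energy is meant the difference between the separate, relaxed molecules of the two sides; only the level of the energy changes: the geometries are those of B3LYP-D3(BJ)/def2-SVP. From B3LYP-D3(BJ)/def2-SVP to B3LYP-D3(BJ)/def2-TZVP this step's reaction energy goes from -64.1 kcal/mol to -55.6 kcal/mol; that is a shift of +8.5 kcal/mol. Over 277 counted steps of this class, shifts run from +7.0 kcal/mol to +8.8 kcal/mol in eight cases of ten, with a median of +7.7 kcal/mol; among those counted, this step lies inside that span. On a further step of the class, add 7.7 kcal/mol to its reaction energy at B3LYP-D3(BJ)/def2-SVP to estimate the one at B3LYP-D3(BJ)/def2-TZVP; the margin is 1.1 kcal/mol, as far as that span reaches from the median; that margin is on the change of level alone. Worked on this step, -64.1 kcal/mol plus 7.7 kcal/mol makes -56.4 kcal/mol, against -55.6 kcal/mol at B3LYP-D3(BJ)/def2-TZVP, a gap of 0.8 kcal/mol, inside the margin.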